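The bonds to be made and broken in `[H]/N=[CH:7]\C.[H]/N=[C:3](\C)[OH:8]>>[H]/N=[C:7](C)/[C:3](C)=N/[H].[OH2:8]` are four: C3-C7 forms, O8-H7 forms, C7-H7 breaks and C3-O8 breaks. In this step a carbon-carbon bond forms, a hydrogen-oxygen bond forms, a carbon-hydrogen bond breaks and a carbon-oxygen bond breaks; the steps of its class, steps that start from two molecules, taken from a public data set and computed anew, all share this pattern of bonds between the same elements. The class takes in which changing bonds share an atom and leaves out all else in a structure; in size the members go up to 10 non-hydrogen atoms. The molecule `[H]/N=[CH:7]\C` is an imine: C7 carries H7 and a methyl group and is double-bonded to a nitrogen that bears one hydrogen. The molecule `[H]/N=[C:3](\C)[OH:8]` is an imidic acid: C3 carries a methyl group and the hydroxyl oxygen O8, and it is double-bonded to a nitrogen that also bears one hydrogen. The two carbons to be joined are both imine carbons, and they differ in one substituent, H7 on C7 and O8 on C3. H7 passes from C7 to O8, which already bears a hydrogen of its own. At the saddle point C3, C7, H7 and O8 make up a ring of four atoms. Two molecules enter the step and two molecules leave it. In the diimine `[H]/N=[C:7](C)/[C:3](C)=N/[H]`, the new bond C3-C7 links the two carbons, and each of them now bears a methyl group, a double bond to its nitrogen and the other carbon. O8 now bears two hydrogens, the former H7 among them, in the water molecule `[OH2:8]`. Geometries from B3LYP-D3(BJ)/def2-SVP; on them electronic energies in the gas phase, barriers from the separated molecules. -5.8 kcal/mol: by so much this step's barrier moves from B3LYP/def2-SVP, 84.6 kcal/mol, to B3LYP-D3(BJ)/def2-SVP, 78.8 kcal/mol. The class's own record, 72 steps computed alike: a median move of -5.5 kcal/mol, eight of ten from -7.0 kcal/mol to -4.1 kcal/mol: this step lies inside that span. Take the barrier at B3LYP/def2-SVP of a next step computed alike and add the median of its class; the barrier at B3LYP-D3(BJ)/def2-SVP should lie within 1.5 kcal/mol of that: the sum lay that near in eight of ten or more of the steps counted. If nothing is added, this step's barrier at B3LYP/def2-SVP is 5.8 kcal/mol off the one at B3LYP-D3(BJ)/def2-SVP; once the median is added the distance is 0.3 kcal/mol (the sum: 79.1 kcal/mol): within the allowance. This step belongs to the 72 steps counted.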